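Start with what the forecaster could see: the two structures, the bonds that change, the level, the medium and the question asked. What could it not see? Any number of the calculation. You stand where it stood, so read the drawings with it. Partner A is `C=[C:6]=[C:7](C)[CH2:2]C`, which bears H2, C2, C6 and C7, and partner B is `[O:9]=[N:5]O`, which bears N5 and O9. Partner A is an allene. C6 is its central carbon and C7 is its substituted end, and C7 also carries C2, which bears a methyl group and H2. In partner B, N5 carries a hydroxyl group and a double bond to O9.

Which bonds must change? C6-C2 forms, O9-H2 forms, N5-C7 forms and C2-H2 breaks. C6-C7 drops to a single bond, and so does N5-O9. Follow the atoms through and you see H2 travel from carbon to oxygen, nitrogen attach to the allene, and a three-membered ring close from C2, C6 and C7.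

What would you expect from the drawings alone? The forecaster reasoned that four bonds forming or breaking at once would need a tight and awkward transition state. It reasoned that closing a three-membered ring would add to the cost. The forecaster judged that a product with such a ring and a weak nitrogen-oxygen framework would make the reaction weakly exothermic at best. The forecaster concluded that this would push the transition state toward the product side. The forecaster expected a late transition state with C2-H2 well stretched and C6-C2 already fairly short. It guessed a figure for each of those two lengths and a figure for the barrier.

Now open the calculation. In it, the reacting atoms form a ring of six atoms at the transition state: C2, H2, O9, N5, C7 and C6. Here the path runs in one stage, and the saddle point has a single imaginary frequency of 1128i cm-1. Which bonds carry that motion? O9-H2 makes up 56% of the stretching of the four forming and breaking bonds in the imaginary mode, and C2-H2 makes up 42% of the stretching of the four forming and breaking bonds in the imaginary mode. C6-C2 makes up 1% of the stretching of the four forming and breaking bonds in the imaginary mode, and N5-C7 makes up 0% of the stretching of the four forming and breaking bonds in the imaginary mode.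

Take C2-H2 next, the bond that breaks. You begin with C2-H2 measuring 1.10 Å at the reactant end of the path and arrive at C2-H2 measuring 1.30 Å at the transition state. The forecast of 1.38 Å for C2-H2 came out 0.08 Å too long, which counts as a hit.

Now look at the new ring bond. The path ends with C6-C2 measuring 1.47 Å at the product end of the path, and the saddle point has C6-C2 measuring 2.05 Å at the transition state. On the ring closure, the forecast of 2.15 Å for C6-C2 came out 0.10 Å too long, which counts as a hit. The other two forming bonds stand at O9-H2 measuring 1.36 Å and N5-C7 measuring 1.54 Å.

Lengths alone leave you comparing unlike bonds, so how far has each one come? The charges are IAO charges and the bond orders are of Wiberg's kind, in the IAO basis, at B3LYP-D3(BJ)/def2-SVP. C6-C2 has made 42% of its change in bond order at the transition state, and O9-H2 has made 42% of its change in bond order. C2-H2 has made 45% of its change in bond order, and N5-C7 has made 88% of its change in bond order. The four forming and breaking bonds have made 54% of their change in bond order on average. As for the position of the saddle point on the path, the blind forecast that the transition state would be late does not hold: this is a central transition state.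

Now compare the bonds with one another. Along the path N5-C7 changes before C6-C2, and C6-C2, O9-H2 and C2-H2 are about equally far along at the transition state. For the two drawn double bonds, you find N5-O9 with a bond order of 1.22 at the transition state and C6-C7 with a bond order of 1.21.

Where does the charge go? Partner A has given up 0.47 e of charge at the transition state. Look at the oxygen of partner B and compare -0.28 e on O9 at the reactant end of the path with -0.43 e on O9 at the transition state. Then look at its nitrogen and compare 0.27 e on N5 at the reactant end of the path with 0.12 e on N5 at the transition state. And the frontier orbitals? The gap from the HOMO of partner B to the LUMO of partner A at B3LYP-D3(BJ)/def2-SVP, 8.5 eV, is larger than the gap from the HOMO of partner A to the LUMO of partner B at B3LYP-D3(BJ)/def2-SVP, 4.2 eV.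

That brings you to the energies, and you need the convention for them: the level is ωB97M-V/def2-TZVP//B3LYP-D3(BJ)/def2-SVP in the gas phase and the energies are given in electronic energy, unless something else is named; a barrier is counted from the separated molecules. What does it cost to bring the two molecules into their shapes at the saddle point? The electronic distortion energy of partner B at B3LYP-D3(BJ)/def2-SVP in the gas phase, 26.8 kcal/mol, is smaller than that of partner A, 82.8 kcal/mol. Once both partners are distorted and interacting, the 82.8 kcal/mol of electronic energy to distort partner A, the 26.8 kcal/mol of electronic energy to distort partner B and the electronic interaction energy of -44.8 kcal/mol between them add up to the barrier of 64.8 kcal/mol in electronic energy above the separated molecules at B3LYP-D3(BJ)/def2-SVP in the gas phase.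

So how high is the climb in the end? The calculation gives a barrier in electronic energy above the separated molecules at ωB97M-V/def2-TZVP//B3LYP-D3(BJ)/def2-SVP in the gas phase that comes to 70.8 kcal/mol. The blind forecast of 58.0 kcal/mol for the barrier in electronic energy above the separated molecules at ωB97M-V/def2-TZVP//B3LYP-D3(BJ)/def2-SVP in the gas phase came out 12.8 kcal/mol too low.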